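How far apart does the barrier of this step lie at two levels of theory, does the step go with its class, and what is to be allowed for on a next step of the class? Both molecules are propene, with a methyl group on a carbon-carbon double bond, and the step as drawn is `C[CH:5]=[CH2:9].[CH3:3][CH:4]=[CH2:7]>>C[CH:5]([CH3:9])[CH2:7][CH:4]=[CH2:3]`. The bonds that change in this step: a carbon-carbon bond forms, a carbon-hydrogen bond forms, a carbon-hydrogen bond breaks, a carbon-carbon single bond becomes a double bond and two carbon-carbon double bonds become single bonds; the members of its class, steps that start from two molecules, drawn from a public data set and recomputed here, share this pattern. For the class it counts which bonds change and which of them share an atom, nothing else in the molecules; no member has more than 10 non-hydrogen atoms. In `C[CH:5]=[CH2:9]` the methyl group sits on C5, and C9 is the methylene end of the double bond. In `[CH3:3][CH:4]=[CH2:7]` the methyl carbon C3 carries H3 and sits on C4, and C7 is the methylene end of the double bond. The new bond C5-C7 joins the two molecules through the methyl-bearing carbon of one and the methylene end of the other. H3 passes from C3 to C9: C3-H3 breaks and C9-H3 forms. C4-C3 rises to a double bond, C7-C4 drops to a single bond, and C5-C9 drops to a single bond. At the saddle point the reacting atoms form a ring of six atoms: H3, C3, C4, C7, C5 and C9. In the product, `[CH2:3]=[CH:4][CH2:7][CH:5](C)[CH3:9]`, C5 bears C7 and C9 has become a methyl group, and C3 is the methylene end of the double bond. Counted from the separated molecules: electronic energies, gas phase, geometries from B3LYP-D3(BJ)/def2-SVP throughout. At B3LYP/def2-SVP this step's barrier is 35.9 kcal/mol, at B3LYP-D3(BJ)/def2-SVP 29.3 kcal/mol: a move by -6.6 kcal/mol. For that change the class's median is -7.9 kcal/mol over 41 steps computed alike; eight of ten lie between -9.9 kcal/mol and -6.2 kcal/mol; this step lies inside that span. For a next step computed alike expect the barrier at B3LYP-D3(BJ)/def2-SVP within 2.0 kcal/mol of its barrier at B3LYP/def2-SVP plus the class's median: the sum lay that near in eight of ten or more of the steps counted. Left as it stands, this step's 35.9 kcal/mol at B3LYP/def2-SVP lies 6.6 kcal/mol from its barrier at B3LYP-D3(BJ)/def2-SVP; once the median is added the distance is 1.3 kcal/mol (the sum: 28.0 kcal/mol): within the allowance. This step belongs to the 41 steps counted.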